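One bond has to be made and three have to be broken in `O=[c:5]1[o:4][n:2][c:7]([CH:8]2CC2)[o:3]1>>O=[C:5]=[O:4].C1C[CH:8]1[N:2]=[C:7]=[O:3]`: C8-N2 forms, while C8-C7, N2-O4 and C5-O3 break. The starting material is a five-membered ring of C5, O4, N2, C7 and O3. C5 stands between O3 and O4 and carries a carbonyl oxygen outside the ring. N2 is the only nitrogen, bonded to O4 on one side and to C7 on the other. C7 stands between N2 and O3 and bears a cyclopropyl group, a three-membered carbon ring, through its CH carbon, C8. The ring comes apart into two molecules. C5 leaves with its carbonyl oxygen and O4 as carbon dioxide, and O4-C5 rises to a double bond. In the other molecule, C8 now bears N2 in place of C7, and C7-O3 rises to a double bond, which leaves C7 bonded to N2 and O3 alone.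

This reaction's class has a card (a summary in numbers, counted over reactions of one class), which rests on 49 reactions of our own computing; each is, as drawn, a loss of carbon dioxide from a dioxazolone to an isocyanate (the Lossen type); these reactions all start from 3-methyl-1,4,2-dioxazol-5-one, or a 1,4,2-dioxazol-5-one whose position 3 is bound to a saturated CH group or a saturated carbon without hydrogen. At ωB97M-V/def2-TZVP//B3LYP-D3(BJ)/def2-SVP in the gas phase, all energies are electronic; a barrier counts from the minimum at the reactant end of the path. Eight of ten barriers of the card lie between 40.3 kcal/mol and 44.0 kcal/mol; the median is 41.8 kcal/mol. The card's test on itself: each member is left out in turn and given the median of the others; the mean absolute error is 1.5 kcal/mol, and 80% of the estimates lie within two kcal/mol. This reaction's own estimate, made without it, is 41.6 kcal/mol. 44.2 kcal/mol is the barrier from this reaction's own calculation. This barrier lies over the upper end of the span in which eight of ten of the card's barriers lie. By 2.6 kcal/mol the estimate is too low: a miss larger than the card's mean error, 1.5 kcal/mol. At the saddle point, for C8-N2 the card's middle eight tenths run from 2.22 Å to 2.30 Å, the card's estimate is 2.25 Å, the calculated length 2.16 Å; for C8-C7 the card's middle eight tenths run from 1.57 Å to 1.63 Å, the card's estimate is 1.59 Å, the calculated length 1.54 Å; for N2-O4 the card's middle eight tenths run from 1.91 Å to 1.96 Å, the card's estimate is 1.94 Å, the calculated length 1.94 Å; for C5-O3 the card's middle eight tenths run from 2.13 Å to 2.20 Å, the card's estimate is 2.17 Å, the calculated length 2.15 Å.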